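For the step `CCOC(=O)N1C[C:6](=[O+:3][O-:4])C1.C[SH:7]>>CCOC(=O)N1C[C:6]([O:3][OH:4])([S:7]C)C1`, how far have the reacting bonds moved at the saddle point, and how high does that saddle point stand?

As drawn, from left to right, this step is an addition of the S-H bond of a single thiol molecule across a carbonyl oxide, computed in the gas phase. Partner A is `CCOC(=O)N1C[C:6](=[O+:3][O-:4])C1`, which bears O3, O4 and C6, and partner B is `C[SH:7]`, which bears S7 and H7. The nitrogen atom of partner A sits in a four-membered ring and carries the ester group. C6 is the ring carbon bonded to both methylene groups. It carries O3, which in turn carries the terminal O4, and the drawing puts the formal positive charge on O3 and the formal negative charge on O4. Partner B brings a methyl group on S7, and S7 carries H7. Two bonds form, C6-S7 and O4-H7, and one breaks, S7-H7. C6-O3 drops to a single bond. Sulfur thus ends up on the ring carbon, and the hydrogen ends up on the terminal oxygen.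

What do these bonds look like at the saddle point? The optimised structure, with a single imaginary frequency of 183i cm-1, has C6-S7 at 2.67 Å and O4-H7 at 1.66 Å and S7-H7 at 1.43 Å at the transition state. The path starts from S7-H7 at 1.37 Å at the reactant end of the path and ends with C6-S7 at 1.83 Å at the product end of the path and O4-H7 at 0.98 Å.

How far has each bond come? Bond orders are Wiberg bond orders in the IAO basis and charges are IAO charges, at B3LYP-D3(BJ)/def2-SVP. C6-S7 has covered 21% of the way to its product bond order at the transition state. O4-H7 has covered 16% of the way to its product bond order, and S7-H7 has covered 15% of the way to its product bond order. On average the three forming and breaking bonds stand at 17% of their change in bond order, and the saddle point is early. The path runs in two stages through a single transition state, with no minimum between them, and along the path O4-H7 and S7-H7 change together.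

Which partner gives electrons, and how much? Partner B has given up 0.06 e of charge at the transition state, and partner A has taken up 0.06 e of charge at the transition state.

What does it cost to bend each partner into shape? The level is PBE0-D3(BJ)/def2-TZVP//B3LYP-D3(BJ)/def2-SVP in the gas phase, the energies are given in electronic energy with zero-point energy and a barrier is counted from the complex of the two partners, unless something else is named. The electronic distortion energy of partner B at B3LYP-D3(BJ)/def2-SVP in the gas phase, 1.6 kcal/mol, is smaller than that of partner A, 6.1 kcal/mol.

How high is the saddle point, then? In the calculation, one set of structures, the saddle point and the minima on both sides as optimised at B3LYP-D3(BJ)/def2-SVP, gives a barrier in electronic energy with zero-point energy above the complex of the two partners in the gas phase of 0.6 kcal/mol at B3LYP-D3(BJ)/def2-SVP, 0.6 kcal/mol at B3LYP/6-31G(d), -0.5 kcal/mol at PBE0-D3(BJ)/def2-SVP, 3.2 kcal/mol at ωB97X-D/6-311+G(d,p) and 0.2 kcal/mol at PBE0-D3(BJ)/def2-TZVP.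

Where does the step end? The path closes with a reaction energy of -39.8 kcal/mol at PBE0-D3(BJ)/def2-TZVP//B3LYP-D3(BJ)/def2-SVP in the gas phase, in electronic energy with zero-point energy, between the minima at the two ends of the path.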